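In the step `C[C:5]#[N+:6][N-:7][C:1](c1ccccc1Cl)=[C:3](C)[CH3:9]>>C/[CH:5]=[N:6]/[N:7]=[C:1](/c1ccccc1Cl)[C:3](C)=[CH2:9]`, two bonds to hydrogen have to change: H9-C9 breaks and H9-C5 forms. The step drawn here, read from left to right, is a [1,6] shift of hydrogen from a methyl group, cis to the dipole on the far carbon of the vinyl group, to the nitrile carbon of an N-vinyl nitrile imine, giving an azine. This shift is one of two rival steps of this nitrile imine, and this calculation does not show it to beat the other, ring closure to a 4H-pyrazole.

The atom H9 leaves the methyl carbon C9 on C3 and arrives at C5, the carbon of the dipole that carries the other methyl group. The six atoms C9, C3, C1, N7, N6 and C5 make up the open chain between its old and new positions. Along that chain, C9-C3 rises to a double bond and C3-C1 drops to a single bond. C1-N7 rises to a double bond, and N6-C5, drawn as a triple bond in the reactant, is drawn as a double bond in the product. The chlorine-bearing ring on C1 is drawn alike on both sides.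

How high is the saddle point between these two structures? Does that height stay one number, whichever kind of energy is quoted? And from which starting point is it counted?

Unless something else is named, barriers are counted from the reactant at its lowest located minimum and given in electronic energy, in the gas phase, at ωB97M-V/def2-TZVP//B3LYP-D3(BJ)/def2-SVP. On this convention the step has a 26.5 kcal/mol barrier above the reactant at its lowest located minimum, in electronic energy at ωB97M-V/def2-TZVP//B3LYP-D3(BJ)/def2-SVP in the gas phase.

The kinds of energy come next, one after another. The zero-point correction brings a 24.0 kcal/mol barrier above the reactant at its lowest located minimum, in electronic energy with zero-point energy at ωB97M-V/def2-TZVP//B3LYP-D3(BJ)/def2-SVP in the gas phase. Enthalpy gives a 22.9 kcal/mol barrier above the reactant at its lowest located minimum, in enthalpy at ωB97M-V/def2-TZVP//B3LYP-D3(BJ)/def2-SVP in the gas phase. The free energy of activation is the difference in free energy between the saddle point and the starting minimum, the enthalpy of activation less the temperature times the entropy of activation. In the harmonic treatment, the calculation finds a 26.5 kcal/mol barrier above the reactant at its lowest located minimum, in free energy (harmonic, 1 atm) at ωB97M-V/def2-TZVP//B3LYP-D3(BJ)/def2-SVP in the gas phase. The barrier, counted from the reactant at its lowest located minimum, moves by 0.0 kcal/mol when free energy (harmonic, 1 atm) takes the place of electronic energy at B3LYP-D3(BJ)/def2-SVP in the gas phase: the two values count as about the same. Low modes treated after Grimme give a 25.5 kcal/mol barrier above the reactant at its lowest located minimum, in free energy (low modes after Grimme, 1 atm) at ωB97M-V/def2-TZVP//B3LYP-D3(BJ)/def2-SVP in the gas phase. The standard state is the remaining choice: the harmonic treatment then gives a 26.5 kcal/mol barrier above the reactant at its lowest located minimum, in free energy (harmonic, 1 M) at ωB97M-V/def2-TZVP//B3LYP-D3(BJ)/def2-SVP in the gas phase, and the Grimme treatment gives a 25.5 kcal/mol barrier above the reactant at its lowest located minimum, in free energy (low modes after Grimme, 1 M) at ωB97M-V/def2-TZVP//B3LYP-D3(BJ)/def2-SVP in the gas phase.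

All of these figures start from one zero. The path has a starting point of its own, and from it the climb is a 21.9 kcal/mol barrier above the minimum at the reactant end of the path, in electronic energy at ωB97M-V/def2-TZVP//B3LYP-D3(BJ)/def2-SVP in the gas phase.

Where does the step lead? The geometry level gives a reaction energy of -23.1 kcal/mol between the minima at the two ends of the path, in electronic energy at B3LYP-D3(BJ)/def2-SVP in the gas phase. The step has a reaction energy of -28.3 kcal/mol between the minima at the two ends of the path, in electronic energy at ωB97M-V/def2-TZVP//B3LYP-D3(BJ)/def2-SVP in the gas phase.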